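What can be said about this barrier before anything is computed for this molecule? The drawings come first. The reactant is `C[CH2:4][C@@:8](C)(N)[CH2:6][O:7]O`, the product `C[CH2:4][CH2:6][C@@:8](C)(N)[O:7]O`.

Which bonds must change? In the reactant, C8 carries a methyl group, an amino group, the ethyl chain through C4, and the methylene C6, which holds the hydroperoxy group through O7. In the product, O7 sits on C8, and C6 stands between C4 and C8. So C6-C4 forms and C8-O7 forms, while C8-C4 breaks and C6-O7 breaks. The bond between C6 and C8 stays, and the four reacting atoms close a ring of four at the transition state. The carbon chain and the oxygen trade places across the C6 and C8 pair.

To which group of reactions does this event belong, and over which reactions are its numbers counted?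

The members of the class share this much: C6-C4 and C8-O7 form, and C8-C4 and C6-O7 break, from one reactant molecule, in the RGD1 data set, computed anew at B3LYP-D3(BJ)/def2-SVP. Nothing else is shared by rule. The numbers of the class are counted over the 57 reactions of this class from the RGD1 data set that we have computed anew, each with a path of our own that joins its two ends.

How high do such barriers lie? A convention is needed for the energies: what follows is electronic energy at ωB97M-V/def2-TZVP on geometries from B3LYP-D3(BJ)/def2-SVP in the gas phase wherever nothing else is named, with each barrier counted from the minimum at the reactant end of the path. The anchor is a median barrier of the class of 86.7 kcal/mol in electronic energy above the minimum at the reactant end of the path. Toward the upper end of the spread stands a 90th-percentile barrier of the class of 93.4 kcal/mol.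

What does that give for the present molecule, and how good is such a number? For this case, the class card's estimate of 86.7 kcal/mol for the barrier in electronic energy above the minimum at the reactant end of the path at ωB97M-V/def2-TZVP//B3LYP-D3(BJ)/def2-SVP in the gas phase, made without this reaction, came out 4.4 kcal/mol too high. As a yardstick for the method itself, the count over the class yields a mean absolute error of 4.1 kcal/mol for the card's own estimate of the barrier in electronic energy (the median of the other members), each member left out in turn.

What does this reaction's own path show? The optimised saddle point corresponds to an 82.3 kcal/mol barrier in electronic energy above the minimum at the reactant end of the path at ωB97M-V/def2-TZVP//B3LYP-D3(BJ)/def2-SVP in the gas phase. Between the two ends of the path lies a reaction energy of -7.6 kcal/mol in electronic energy between the minima at the two ends of the path at ωB97M-V/def2-TZVP//B3LYP-D3(BJ)/def2-SVP in the gas phase.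

Where on the path does the saddle point stand, and how far has the bonding changed there? As to the scheme, bond orders are Wiberg bond orders in the IAO basis, at B3LYP-D3(BJ)/def2-SVP. By that count, the saddle point is central. Of the two new bonds, at the transition state, C8-O7 is less advanced than C6-C4. Setting a breaking bond against a forming one, C8-C4 is further along than C6-C4 at the transition state, and at the transition state, C6-C4 is less advanced than C6-O7.

What lengths does the class offer for the four-atom ring? For the new carbon-carbon contact the class has a median C6-C4 length of 2.15 Å at the transition states of the class and a 10th-percentile C6-C4 length of 2.06 Å. For the two breaking bonds it has a 90th-percentile C8-C4 length of 2.37 Å and a 90th-percentile C6-O7 length of 2.46 Å.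

How do the length estimates stand for the forming bonds? For the carbon-carbon bond, the class card's estimate of 2.16 Å for C6-C4 at the transition state, made without this reaction, came out 0.11 Å too long. For the carbon-oxygen bond, the class card's estimate of 2.38 Å for C8-O7 at the transition state, made without this reaction, came out 0.06 Å too short.

And for the breaking bonds? Here the class card's estimate of 2.23 Å for C8-C4 at the transition state, made without this reaction, came out 0.05 Å too short, and the class card's estimate of 2.18 Å for C6-O7 at the transition state, made without this reaction, came out 0.18 Å too long.

Which lengths does the calculation itself find? The optimised transition state has 2.05 Å for C6-C4 and 2.44 Å for C8-O7 and 2.28 Å for C8-C4 and 2.00 Å for C6-O7 at the transition state.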